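How high is the barrier of the step `C1([C@H]2CCCC[C@H]2C([N:4](N=1)[CH2:3])=O)c1cc(OC)c(cc1)OC.O=C([CH:6]=[CH2:9])OC>>c1cc(cc(c1OC)OC)C1[C@H]2CCCC[C@H]2C([N:4](N=1)[CH2:3][CH2:9][CH:6]C(OC)=O)=O`, and how long is the forming bond C3-C9 at its transition state?

On seeing the structures, the forecaster pictured a carbon radical at C3 that would attack C9 of the methyl acrylate. It reasoned that the lone pair on N4 would make this radical nucleophilic, but that the ring carbonyl and the hydrazone unit would share that pair. The forecaster judged the radical to be only moderately stabilised and reactive. The methyl acrylate should be a good electron-poor partner, and its terminal carbon should be open to attack by a primary centre. The forecaster argued that polar charge transfer from the radical to the acrylate would lower the barrier. It assumed that dispersion would hold the large substrate and the acrylate in close contact in the gas phase. The forecaster expected part of that contact to be lost at the geometry of attack, and it concluded that the barrier counted from that contact should exceed the one from separated species. It reasoned that a low barrier and a clear release of energy would give an early transition state with a long forming bond.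

The drawn structures set the frame. C6 and C9 are the two alkene carbons of the methyl acrylate. In the product C3 is bonded to C9, and C6 carries the ester group.

The step is an attack of a carbon radical on an alkene that carries an acceptor group.

The scale is gas-phase electronic energy, from the complex of both partners.

Both energies and geometries stem from OrbMol v2, a neural network potential.

The height of the barrier comes next. This step has a barrier of 5.3 kcal/mol; the blind forecast of 7.0 kcal/mol for the barrier was 1.7 kcal/mol too high. The energy of the whole step is a -19.8 kcal/mol reaction energy from start to end of the path. A single conformer and arrangement of the partners was followed, and a lower one may exist.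

Now the geometry. For the alkene bond of the methyl acrylate, the calculation gives C9-C6 of length 1.32 Å at the path's reactant end, a C9-C6 distance of 1.36 Å in the transition structure and a C9-C6 distance of 1.48 Å at the product end. On the substrate side, the bond between the ring nitrogen and its methylene carbon shows N4-C3 measuring 1.37 Å at the path's reactant end, an N4-C3 distance of 1.37 Å at the saddle and an N4-C3 distance of 1.46 Å at the path's end. The new bond shows C3-C9 measuring 1.54 Å at the path's end. The same pair of atoms spans a C3-C9 distance of 2.24 Å at the saddle; the forecast of 2.30 Å for C3-C9 came out 0.06 Å too long. The potential imitates ωB97M-V/def2-TZVPD.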